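`C[N:4](C)[CH2:6]/[N:1]=[CH:7]\N`

The ring of atoms in which the bonds change has four members at the saddle point: N4, C6, N1 and C7. Drawn out, the step is `C[N:4](C)[CH2:6]/[N:1]=[CH:7]\N>>C[N:4](C)[CH:7](N)[N:1]=[CH2:6]`. This step is classed by the bonds that change in it: a carbon-nitrogen bond forms, a carbon-nitrogen bond breaks, a carbon-nitrogen single bond becomes a double bond and a carbon-nitrogen double bond becomes a single bond; the other members are steps that start from one molecule, taken from a public data set and computed anew, that share this pattern. For the class it counts which bonds change and which of them share an atom, nothing else in the molecule; no member has more than 10 non-hydrogen atoms.

The reactant is a neutral open chain with seven non-hydrogen atoms. N4 is an amine nitrogen carrying two methyl groups and the methylene carbon C6. C6 has two hydrogens and links N4 to N1. N1 is bonded to C6 by a single bond and to C7 by a double bond, and it has no hydrogen. C7 carries one hydrogen and an amino group, and the drawing puts that amino group on the same side of the double bond as C6. In this step the new bond N4-C7 forms and C6-N4 breaks. C7-N1 drops to a single bond and C6-N1 rises to a double bond. The product is an open chain too. In it C7 has four single bonds, to N4, N1, the amino nitrogen and one hydrogen, and N1 has C6 as a methylene end on its double bond.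

B3LYP-D3(BJ)/def2-SVP, gas phase, for energies, geometries and harmonic frequencies alike; in this class one molecule passes through the saddle point, and both barriers count from the minimum at the reactant end of the path. A barrier with zero-point energy is the electronic barrier plus the change in the energy that vibrations retain at absolute zero. This step's barrier goes from 66.4 kcal/mol in electronic energy to 64.0 kcal/mol with zero-point energy: by -2.4 kcal/mol. The class is counted over 99 steps: their median correction is -1.6 kcal/mol, and four in five of them fall between -2.5 kcal/mol and -0.8 kcal/mol; the step told here lies inside that range. With only the electronic barrier of a further step in hand: take off 1.6 kcal/mol, keep 0.9 kcal/mol as margin; at least four of five counted steps lay inside. Here: 64.8 kcal/mol with the median correction, 64.0 kcal/mol by the calculation: 0.8 kcal/mol apart, inside the margin.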